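Let us begin with what the forecaster could see: the structures, the bonds that change, the setting and the question asked. It saw no number from the calculation. So we put on the board what it had in front of it: `C1[C@@H](CNC(c2cc3OCCOc3cc2)=O)[C@H]2CC[C@@H]1C[N:5]2C.C=C[CH2:3][Br:9]>>C=C[CH2:3][N@+:5]1(C)C[C@H]2CC[C@@H]1[C@H](CNC(=O)c1ccc3c(c1)OCCO3)C2.[Br-:9]`. The change drawn is a substitution of halide by a tertiary amine. On the left stands the substrate, a ring amine whose N5 carries a methyl group, and beside it the allyl bromide, whose C3 is bonded to Br9 and to the vinyl group. N5-C3 forms and C3-Br9 breaks.

The forecaster reasoned that the lone pair on N5 would attack C3 from the back as bromide left. It argued that separating the charges would be costly here. The forecaster judged that several features should lower the barrier: a primary carbon at C3, the neighbouring vinyl group, a good leaving group and a strongly basic amine. The ring framework around N5 should make the approach somewhat harder. The forecaster also expected the amide hydrogen of the side chain to reach the departing bromide and steady the growing negative charge. The forecaster weighed these features and guessed a value for the barrier.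

For the geometry, the forecaster pictured a late transition state with substantial ionic character. It expected C3-Br9 to be stretched beyond its normal length. It expected N5-C3 to be fairly short, and it thought the allylic activation and the surroundings of N5 would keep that bond a little longer.

Now we turn to the numbers. The origin of energies and geometries is OrbMol v2 (a neural network potential). Barriers count from the complex of both partners, as gas-phase electronic energy, unless noted.

How high is the climb? For the step as drawn, the computation shows a 25.7 kcal/mol barrier. The blind guess of 15.0 kcal/mol for the barrier proved 10.7 kcal/mol too low. One initial conformer stands behind the barrier.

What does the saddle point look like? GFN2-xTB yielded both the charges and the Wiberg bond orders. We look at the two reacting molecules: the substrate has given up charge at the saddle point, and the allyl bromide has taken up charge at the transition state. The two changing bonds show an N5-C3 bond order of 0.33 in the transition state and a C3-Br9 bond order of 0.46.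

Let us write the distances on the board, with the forming bond next. The computation yields an N5-C3 length of 1.52 Å at the path's product end and N5-C3 measuring 2.03 Å at the saddle. The forecast of 2.10 Å for N5-C3 was 0.07 Å too long.

The breaking bond comes next. Here we read C3-Br9 measuring 1.97 Å at the path's start and C3-Br9 measuring 2.55 Å at the saddle point. The forecast of 2.48 Å for C3-Br9 came out 0.07 Å too short. The potential was built to copy ωB97M-V with def2-TZVPD.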